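Student: In `CCC(=O)[C:5]1=[N:3][C@@H:2](C)[CH2:4]1>>CCC(=O)[C:5](/[N:3]=[CH:2]/C)=[CH2:4]`, how far has C4-C2 stretched at the transition state, and how high is the barrier?

Tutor: Start with the drawing and read the atoms off it. The reactant `CCC(=O)[C:5]1=[N:3][C@@H:2](C)[CH2:4]1` holds a four-membered ring. Its atoms run C5, N3, C2, C4, with a double bond between C5 and N3. C5 carries the carbonyl group with its ethyl chain, C2 carries a methyl group and a hydrogen, and C4 is a methylene group. In the product `[CH2:4]=[C:5](/[N:3]=[CH:2]/C)C(=O)CC` the ring is gone. C4-C2 breaks, and no bond forms. C4-C5 rises to a double bond, N3-C2 rises to a double bond, and C5-N3 drops to a single bond. The step drawn here, read from left to right, is a four-electron ring opening of a 1-azetine.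

Three questions come out of that drawing. How far has C4-C2 opened at the saddle point? Do the three bonds that change order keep pace with it? Does charge gather at either end of the bond that breaks?

Take the length. The optimised structures have C4-C2 measuring 1.56 Å at the reactant end of the path and C4-C2 measuring 2.11 Å at the transition state.

By bond order is meant the Wiberg bond order in the IAO basis, by charge the IAO charge, at B3LYP-D3(BJ)/def2-SVP. The saddle point has C4-C2 with a bond order of 0.57 at the transition state, and C4-C2 stands at 44% of its change in bond order. For the three bonds that change order, the same structure shows C4-C5 with a bond order of 1.31, N3-C2 with a bond order of 1.32 and C5-N3 with a bond order of 1.52.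

The two ends of the bond come next. The calculation has C4 with a charge of -0.29 e at the reactant end of the path and C4 with a charge of -0.33 e at the transition state. The other end shows C2 with a charge of 0.03 e at the reactant end of the path and C2 with a charge of 0.06 e at the transition state.

Where does this point lie between reactant and product? The transition state is central, and the path has a single stage.

Now the energy. The level is ωB97M-V/def2-TZVP//B3LYP-D3(BJ)/def2-SVP in the gas phase and the energies are given in electronic energy, unless something else is named; a barrier is counted from the reactant at its lowest located minimum. How high is the climb? The step needs a barrier of 34.0 kcal/mol in electronic energy above the reactant at its lowest located minimum at ωB97M-V/def2-TZVP//B3LYP-D3(BJ)/def2-SVP in the gas phase. Does a continuum medium move it? Going from the gas phase to the SMD (solvation model based on density) continuum model of acetonitrile at B3LYP-D3(BJ)/def2-SVP, in electronic energy, moves the barrier, counted from the reactant at its lowest located minimum, by 0.4 kcal/mol, which counts as about the same. Where does the step end? It ends with a -3.9 kcal/mol reaction energy in electronic energy between the separate, relaxed molecules of the two sides at ωB97M-V/def2-TZVP//B3LYP-D3(BJ)/def2-SVP in the gas phase.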